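The first thought on seeing these structures would be of charge: `c1[n:2]c2c(ncnc2c(n1)N[C@@H]1O[C@H](CO)[C@@H](O)[C@H]1O)N.[CH3:3][Cl:8]>>C(O)[C@@H]1[C@H]([C@H]([C@H](Nc2c3c([n+:2](cn2)[CH3:3])c(ncn3)N)O1)O)O.[Cl-:8]`. The step is an SN2 attack on an alkyl halide by the ring nitrogen of a pyridine-type ring. The forecaster reasoned that two neutral molecules would become an ion pair. It expected nothing to stabilise the growing charge separation, and it expected that cost to weigh on the barrier.

What would have to be known about the nucleophile? The forecaster judged N2 a rather poor nucleophile, with four ring nitrogens in the fused system. The amino substituents should offset part of that ring deficiency by pushing density into the rings. And what about the cation? The forecaster thought that a large polarisable framework should help carry the positive charge. The forecaster concluded that this framework should partly offset the weak nucleophile; it guessed a barrier somewhat below that of the simplest amine with chloromethane.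

How far should the two changing bonds have moved at the saddle point? The forecaster expected substantial chloride departure, with C3-Cl8 well stretched. It expected N2-C3 to stay clearly longer than a finished bond. It reasoned that the need for charge separation should favour this fairly tight arrangement.

What does the step cost? The source of energies and structures is OrbMol v2, which is a neural network potential. Gas-phase electronic energy is meant, counted from the separate molecules, if nothing else is said. The computation shows a barrier that comes to 37.3 kcal/mol. The blind forecast of 28.0 kcal/mol for the barrier turned out 9.3 kcal/mol too low. The barrier comes from one starting conformer.

What has to be known next is the state of the two partners at the saddle point. Charges and Wiberg bond orders are those of GFN2-xTB. Here the substrate has given up charge at the transition state, and the chloromethane has taken up charge at the transition state. What shape do the reacting atoms take? The optimised structure has N2-C3-Cl8 at 175° at the saddle.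

C3-Cl8 breaks in this step. How far has it stretched? The chloromethane has a C3-Cl8 distance of 1.78 Å at the path's start. The saddle point shows C3-Cl8 with a bond order of 0.49 in the transition state and C3-Cl8 measuring 2.33 Å at the transition state. The forecast of 2.40 Å for C3-Cl8 ended up 0.07 Å too long.

N2-C3 forms in this step. What does the finished bond look like, and how does the saddle point compare? The product has an N2-C3 separation of 1.47 Å at the end of the path. The transition state has N2-C3 with a bond order of 0.42 in the transition structure and N2-C3 measuring 1.90 Å in the transition structure. The guess of 1.97 Å for N2-C3 lay 0.07 Å too long. The potential was built to copy ωB97M-V/def2-TZVPD.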